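The azide `C=C[N:9]=[N+:4]=[N-:8]` carries a vinyl group on N9, while its other end, N8, is a bare terminal nitrogen, with N4 between the two. The alkene `C/[CH:5]=[CH:6]/CO` bears a methyl group on C5 and a hydroxymethyl group on C6, and each of these carbons also holds one hydrogen. The azide can add across C5-C6 in two ways, and either way a five-membered ring with three adjacent nitrogens results. Path 1 is drawn as `C=C[N:9]=[N+:4]=[N-:8].C/[CH:5]=[CH:6]/CO>>C=C[N:9]1[N:4]=[N:8][C@@H:6](CO)[C@@H:5]1C`: N9-C5 and N8-C6 form. The methyl group then stands on the ring carbon bonded to N9, and the hydroxymethyl group on the ring carbon bonded to N8. Path 2 is drawn as `C=C[N:9]=[N+:4]=[N-:8].C/[CH:5]=[CH:6]/CO>>C=C[N:9]1[N:4]=[N:8][C@@H:5](C)[C@@H:6]1CO`: N9-C6 and N8-C5 form. Here the hydroxymethyl group stands next to N9 and the methyl group next to N8. On either path C5-C6 drops to a single bond, and so does N9-N4. The new bonds are of one kind on both paths, nitrogen to carbon, and the paths differ by which nitrogen meets which carbon.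

The forecaster reasoned that methyl and hydroxymethyl would give only a weak electronic bias, and that smaller effects would settle the choice. It reasoned that the vinyl group made N9 the more encumbered end of the azide, so that path 1 should avoid the worst contact by placing the methyl carbon C5 there. The forecaster expected the hydroxyl group on path 1 to reach back toward the lone pair of N8 and steady the transition state; it thought the lone pair of N9 on path 2 a poorer acceptor. The forecaster argued that the weak inductive pull of the hydroxymethyl group should make C6 slightly more electrophilic, and that this carbon should pair with N8 on path 1, mistaking N8 for the more nucleophilic end, which in an azide is the substituted nitrogen, here N9. The forecaster expected that path 1 would have the lower barrier.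

The level is ωB97M-V/def2-TZVP//B3LYP-D3(BJ)/def2-SVP in the gas phase, the energies are given in electronic energy and a barrier is counted from the separated molecules, unless something else is named. As to the two barriers, the blind forecast that path 1 would have the lower barrier does not hold: the barrier in electronic energy above the separated molecules at ωB97M-V/def2-TZVP//B3LYP-D3(BJ)/def2-SVP in the gas phase on path 2, 20.1 kcal/mol, and that on path 1, 19.6 kcal/mol, are about the same. Set side by side, the barrier in electronic energy above the separated molecules at ωB97M-V/def2-TZVP//B3LYP-D3(BJ)/def2-SVP in the gas phase of path 1 and that of path 2 lie 0.5 kcal/mol apart, which counts as about the same. Path 1 and path 2 lie too close to name a winner.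

Next comes the transition state itself, where on each path the reacting atoms form a ring of five atoms. By bond order is meant the Wiberg bond order in the IAO basis, by charge the IAO charge, at B3LYP-D3(BJ)/def2-SVP. How far have the new bonds come? N9-C5 stands at 30% of its change in bond order at the transition state of path 1, and N8-C6 stands at 36% of its change in bond order. For the bonds of the other path, N9-C6 stands at 31% of its change in bond order at the transition state of path 2, and N8-C5 stands at 36% of its change in bond order. The transition state is early in both paths.

The two outer nitrogens of the azide come next: the charge on N9 at the transition state of path 2, -0.18 e, and that at the transition state of path 1, -0.18 e, are about the same, while the charge on N8 at the transition state of path 1, -0.18 e, is more negative than that at the transition state of path 2, -0.15 e. The two alkene carbons of path 1 show C5 with a charge of -0.07 e at the transition state of path 1 and C6 with a charge of -0.16 e. On path 2 the same carbons show C6 with a charge of -0.11 e at the transition state of path 2 and C5 with a charge of -0.13 e.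

Between the two product rings, `C=CN1N=N[C@@H](CO)[C@@H]1C` and `C=CN1N=N[C@@H](C)[C@@H]1CO`, the reaction energy in electronic energy between the separate, relaxed molecules of the two sides at ωB97M-V/def2-TZVP//B3LYP-D3(BJ)/def2-SVP in the gas phase on path 2, -36.2 kcal/mol, and that on path 1, -36.6 kcal/mol, are about the same. For the method that supplied the geometries, the barrier in electronic energy above the separated molecules at B3LYP-D3(BJ)/def2-SVP in the gas phase on path 1, 12.1 kcal/mol, is lower than that on path 2, 14.2 kcal/mol.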